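Start with the groups at the reacting atoms in `COC[C@H](C)[c:8]1[n:7][s:3][c:9](=O)[o:2]1>>COC[C@H](C)[C:8]#[N+:7][S-:3].O=[C:9]=[O:2]`: C8 carries a carbon side chain, and C9 carries a carbonyl oxygen outside the ring. The step drawn here, read from left to right, is a loss of carbon dioxide from a 1,3,4-oxathiazol-2-one to a nitrile sulfide. The reactant is a neutral molecule built on a five-membered ring. In that ring, C8 is bonded to N7 and O2, S3 links N7 to C9, and O2 links C8 to C9. The side-chain carbon bonded to C8 is a drawn stereocentre; it bears a hydrogen, a methyl group and a methoxymethyl group. The product side holds two separate molecules. One is the nitrile sulfide, an open chain in which C8 is triple-bonded to N7 and S3 sits at the end on N7, with a formal positive charge on N7 and a formal negative charge on S3. The other is carbon dioxide, in which C9 is double-bonded to O2 and to the former carbonyl oxygen. Two bonds break: C8-O2 and S3-C9. No bond appears between atoms that were apart in the reactant. C9-O2 rises to a double bond, and C8-N7 is drawn as a triple bond on the product side.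

All energies are electronic energies in the gas phase; a reaction energy is the difference between the separate, relaxed molecules of the two sides; both levels are run on one set of geometries, from B3LYP-D3(BJ)/def2-SVP. The reaction energy of this step is 17.2 kcal/mol at M06-2X/def2-TZVP, 21.6 kcal/mol at ωB97M-V/def2-TZVP; that is a shift of +4.4 kcal/mol. Over 261 counted steps of this class, the shift has its median at +4.7 kcal/mol; +4.4 kcal/mol to +5.0 kcal/mol holds eight of ten; this step, one of those counted, lies at the lower end of that span. As to a further step of the class, add 4.7 kcal/mol to the value at M06-2X/def2-TZVP, and the result estimates that step's reaction energy at ωB97M-V/def2-TZVP, give or take 0.3 kcal/mol, that span's farthest reach from its median; the margin tells how well the one level can stand in for the other in this class, not how accurate either is. This step by the rule: 17.2 kcal/mol plus 4.7 kcal/mol comes to 21.9 kcal/mol, against 21.6 kcal/mol at ωB97M-V/def2-TZVP, 0.3 kcal/mol away, inside the margin.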